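The forecaster had the structures, the bonds that change, the level, the medium and the question before it; it had no number of the calculation. Everything it could say about the saddle point had to come from the drawing, and the drawing is this: `C[N:5]1[C:1](=[O:4])[C:2](=O)[C:7](Cl)=[C:9]1C=O>>C/[N:5]=[C:9](\C=O)[C:7](Cl)=[C:2]=O.[C-:1]#[O+:4]`. The step drawn here, read from left to right, is a loss of carbon monoxide from a pyrrole-2,3-dione to an imidoylketene.

The ring on the left of the arrow has five atoms: N5, C1, C2, C7 and C9. C1 and C2 are neighbouring carbonyl carbons, N5 bears the methyl group, C7 the chlorine and C9 the formyl group. Both ring bonds at C1 break, N5-C1 and C1-C2, and C1 leaves with O4 as carbon monoxide. In the open-chain product N5-C9 rises to a double bond, C2-C7 rises to a double bond and C7-C9 drops to a single bond; in the carbon monoxide C1-O4 rises to a triple bond.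

The forecaster reasoned that a bond between two carbonyl carbons would be the weakest in the ring and would stretch furthest. It reasoned that N5-C1 would resist stretching through its amide character. It expected C1-C2 to be stretched a good way at the transition state and N5-C1 to be only mildly elongated. The forecaster thought that the chlorine and the formyl group should lower the barrier somewhat through conjugation; it reasoned that breaking two ring bonds would still exact its price. The forecaster concluded that the transition state would be central because one bond would be far along while the other would be only partway and the reaction would not run strongly downhill.

The calculation starts from the two ring bonds that must break. The optimised reactant has N5-C1 at 1.39 Å at the reactant end of the path and C1-C2 at 1.57 Å. The step passes through a saddle point with a single imaginary frequency of 196i cm-1. Its optimised structure has N5-C1 at 2.18 Å at the transition state, and the forecast of 1.78 Å for N5-C1 proved 0.40 Å too short. The other ring bond stands at C1-C2 at 2.30 Å. The forecast of 2.10 Å for C1-C2 proved 0.20 Å too short. The motion across the saddle point is divided between these two bonds: N5-C1 makes up 41% of the stretching of the two breaking bonds in the imaginary mode, and C1-C2 makes up 59% of the stretching of the two breaking bonds in the imaginary mode. As for its course, the path runs in one stage.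

Lengths are one measure of the change, and electron counts are another. By bond order is meant the Wiberg bond order in the IAO basis, by charge the IAO charge, at B3LYP-D3(BJ)/def2-SVP. How far have the breaking bonds come at the saddle point? The bond order of N5-C1 at the transition state, 0.25, and that of C1-C2, 0.21, are about the same. In terms of the whole path, N5-C1 has made 80% of its change in bond order at the transition state, and C1-C2 has made 75% of its change in bond order. The two breaking bonds have made 78% of their change in bond order on average. The blind forecast that the transition state would be central does not hold: the saddle point is late.

The remaining atoms of the ring take part in the same structure, which has N5-C9 with a bond order of 1.71 at the transition state, C2-C7 with a bond order of 1.48 and C7-C9 with a bond order of 1.12. The departing unit shows C1-O4 with a bond order of 2.37. For its carbon the calculation has C1 with a charge of 0.37 e at the reactant end of the path and C1 with a charge of 0.18 e at the transition state.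

Energies remain. Unless something else is named, an energy here is an electronic energy at ωB97M-V/def2-TZVP on geometries from B3LYP-D3(BJ)/def2-SVP in the gas phase and a barrier is counted from the reactant at its lowest located minimum. Between the two sides of the arrow the calculation places a reaction energy of 34.0 kcal/mol at ωB97M-V/def2-TZVP//B3LYP-D3(BJ)/def2-SVP in the gas phase, in electronic energy, between the separate, relaxed molecules of the two sides. The climb to the saddle point comes out as a 48.9 kcal/mol barrier at ωB97M-V/def2-TZVP//B3LYP-D3(BJ)/def2-SVP in the gas phase, in electronic energy, above the reactant at its lowest located minimum. The blind forecast of 36.0 kcal/mol for the barrier in electronic energy above the reactant at its lowest located minimum at ωB97M-V/def2-TZVP//B3LYP-D3(BJ)/def2-SVP in the gas phase proved 12.9 kcal/mol too low.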